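What the forecaster could see were the drawn structures and the bonds that change; what it could not see was any computed number. The step as drawn is `CC(C)(C)O[C@@:10](Oc1ccccc1)([N@@H+:5](Cc1cc(Cl)cc(Cl)c1)[C@@H]1CCC[C@H](c2nc3nc(Cl)ccc3[nH]2)C1)[O-:1].c1cc[nH:9][c:11](c1)=[O:8]>>c1(cc(C[N:5]([C@@:10]([OH:1])(OC(C)(C)C)Oc2ccccc2)[C@H]2C[C@@H](c3[nH]c4c(nc(cc4)Cl)n3)CCC2)cc(Cl)c1)Cl.c1[c:11]([OH:8])[n:9]ccc1`. The substrate has a tetrahedral carbon, C10, that carries a tert-butoxy group, a phenoxy group, the negatively charged oxygen O1 and the positively charged nitrogen N5. Besides H5, N5 bears a dichlorobenzyl group and a cyclohexane ring. The pyridone is a six-membered ring in which N9 bears H9 and the adjacent C11 bears O8. Two bonds form, O1-H9 and H5-O8, and two break, N5-H5 and N9-H9. In the products O1 bears the former H9, N5 carries no charge, O8 bears the former H5 and N9 bears no hydrogen. In kind, the step is a proton relay through 2-pyridone that turns a zwitterionic tetrahedral adduct into the neutral form.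

The forecaster argued that an alkoxide and an ammonium on the same carbon should be very unstable, and it reasoned that losing both charges should give a strong push. The forecaster pictured the pyridone as a bifunctional partner that should suit the acid and base sites almost perfectly. Such a partner was expected to keep the barrier down. It reasoned that thermal corrections could shrink the free-energy barrier further, because the motion should be mainly hydrogen transfer. The forecaster judged that the alkoxide should be a strong base and that the N9-H9 bond should be only moderately acidic. It thought the neighbouring ammonium should temper that basicity. It concluded that H9 should sit near the middle of its transfer at the transition state. The forecaster expected H9 to be substantially drawn toward O1 and to lie slightly on the oxygen side.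

The scale is gas-phase free energy (low modes treated after Grimme, at 298 K and 1 atm), from the minimum at the start of the path; at the start of the path the molecules lie together as one complex. The origin of the energies and structures is OrbMol v2, which is a neural network potential. The computation finds a barrier of 3.8 kcal/mol; the blind guess of 2.5 kcal/mol for the barrier proved 1.3 kcal/mol too low. The start is one located arrangement of the partners, in one conformer, which need not be the lowest.

Now the two protons. For H5 the computed structures give an N5-H5 length of 1.05 Å at the start of the path, then N5-H5 at 1.15 Å at the transition state. On the oxygen side they show H5-O8 at 1.38 Å at the saddle and H5-O8 at 1.00 Å at the path's product end. Wiberg bond orders were computed with GFN2-xTB. The two bonds to H5 show N5-H5 with a bond order of 0.60 in the transition structure and H5-O8 with a bond order of 0.28. The carbon-oxygen bonds to O1 and O8 show C10-O1 with a bond order of 1.10 and O8-C11 with a bond order of 1.34. The two bonds to H9 show N9-H9 with a bond order of 0.29 and O1-H9 with a bond order of 0.57.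

There remain the lengths around H9. The computed structures give N9-H9 at 1.04 Å at the reactant end and O1-H9 at 1.00 Å in the path's last minimum. The pyridone end has N9-H9 measuring 1.42 Å at the saddle point; the guess of 1.28 Å for N9-H9 ended up 0.14 Å too short. N9-H9 in the transition state, 1.42 Å, is longer than N5-H5, 1.15 Å. The oxygen end has O1-H9 measuring 1.11 Å at the saddle point; the guess of 1.21 Å for O1-H9 turned out 0.10 Å too long. The potential was trained to match ωB97M-V in def2-TZVPD. One shift fitted to DFT on related steps lowered the energy of the saddle point by three tenths of a kcal/mol.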